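What does swapping a methyl group for an amino group on the nitroso nitrogen do to a four-membered ring closure with formic acid?

The two reactions are `O[CH:8]=[O:1].N[N:5]=[O:4]>>N[N:5]1[O:4][CH:8](O)[O:1]1` and `C[N:5]=[O:4].O[CH:8]=[O:1]>>C[N:5]1[O:4][CH:8](O)[O:1]1`. In both, the acid `[O:1]=[CH:8]O` meets a nitroso compound, `N[N:5]=[O:4]` in the amino member and `C[N:5]=[O:4]` in the methyl member. The varied group sits directly on N5, an atom that takes on a new bond. As drawn, N5-O1 forms and O4-C8 forms, while N5-O4 drops to a single bond and C8-O1 drops to a single bond. The reacting atoms form a ring of four atoms at the transition state. The products, `N[N:5]1[O:4][CH:8](O)[O:1]1` and `C[N:5]1[O:4][CH:8](O)[O:1]1`, carry that ring with a hydroxyl group left on C8.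

Three things are open. How high is each barrier? What happens to the bond at N5 itself? And does the bond across the ring, O4-C8, feel the change at all?

A word on conventions: barriers are counted from the complex of the two partners; unless something else is named they are given in electronic energy, in the gas phase, at ωB97M-V/def2-TZVP//B3LYP-D3(BJ)/def2-SVP. For the two climbs, the calculation finds that going from the methyl member to the amino member raises the barrier in electronic energy above the complex of the two partners at ωB97M-V/def2-TZVP//B3LYP-D3(BJ)/def2-SVP in the gas phase by 1.1 kcal/mol, from 59.1 kcal/mol to 60.2 kcal/mol.

Now the transition states. The group stands on N5. The bond to ask about at once is N5-O1. In the optimised structures, N5-O1 at the transition state of the amino member, 1.93 Å, is longer than that bond at the transition state of the methyl member, 1.85 Å. To say how far a bond has come a yardstick is needed: by bond order is meant the Wiberg bond order in the IAO basis, at B3LYP-D3(BJ)/def2-SVP. On that yardstick, the share of its change in bond order that N5-O1 has made at the transition state of the amino member, 51%, is smaller than that at the transition state of the methyl member, 57%.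

Next comes the bond on the other side of the ring, O4-C8, where O4 is the neighbour of N5. Its computed length differs as well: O4-C8 at the transition state of the methyl member, 1.73 Å, is longer than that bond at the transition state of the amino member, 1.56 Å. As for its progress, the share of its change in bond order that O4-C8 has made at the transition state of the methyl member, 54%, is smaller than that at the transition state of the amino member, 73%.

Where along the path does each saddle point lie? By the calculation's own classification, the transition state of the methyl member is central, and the transition state of the amino member is late.

Where does the step end? Both products hold a ring of one nitrogen, two oxygens and one carbon, and the reaction energy in electronic energy between the minima at the two ends of the path at ωB97M-V/def2-TZVP//B3LYP-D3(BJ)/def2-SVP in the gas phase for the amino member, 50.0 kcal/mol, is higher than that for the methyl member, 30.7 kcal/mol.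

And the N5-O1 distance at the transition state, set beside the barrier?

In this pair the lower barrier in electronic energy above the complex of the two partners at ωB97M-V/def2-TZVP//B3LYP-D3(BJ)/def2-SVP in the gas phase goes with the shorter N5-O1 distance at the transition state.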